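What sits on the reacting atoms as drawn? The reaction is `C=[CH2:9].N[N:2](O)[CH:1]=O>>C=[CH:9][CH:1]=O.N[NH:2]O`. C9 belongs to the carbon-carbon double bond of the alkene and carries H9 and one further hydrogen. N2 carries three groups: an amino group, a hydroxyl group and the formyl carbon C1. C1 has one hydrogen and a double bond to oxygen. On the right of the arrow the formyl carbon sits on C9 and the former H9 sits on N2, while the amino and hydroxyl groups stay on N2. Two bonds form, C1-C9 and N2-H9, and two break, C9-H9 and N2-C1. The reacting atoms C1, N2, H9 and C9 make a ring of four atoms at the transition state. The drawing tells which bonds change and nothing more. It leaves four questions open: how high the barrier is, where the transition state lies, in which order the bonds move, and how the path is shaped.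

What could be said from the structures alone? The forecaster reasoned that the tight four-membered ring would cost energy. It expected a further cost from breaking a strong vinylic carbon-hydrogen bond and a stabilised nitrogen-carbonyl bond. The forecaster pictured the alkene pi system attacking the electrophilic carbon C1, and it concluded that C1-C9 should begin to form first. H9 would then cross to N2 only once N2 had lost the carbonyl, so C9-H9 should break with a lag behind C1-C9. The forecaster judged the step close to thermoneutral and the ring tight, and it inferred a central transition state. It expected one saddle with no intermediate on the way, and it concluded that the path would run in a single stage.

A sceptic asks the same of every claim: what number would settle it? For the barrier it is the energy of the saddle point above the complex. For the position it is the place of the saddle point in the stretch in which the bonds change. For the sequence it is the place where each bond has come through the middle of its change. Each of these tests needs a footing. Here barriers are counted from the complex of the two partners; unless something else is named they are given in electronic energy, in the gas phase, at B3LYP-D3(BJ)/def2-SVP, and the bond orders are of Wiberg's kind, in the IAO basis.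

How high is the saddle point? The calculation gives a 67.9 kcal/mol barrier in electronic energy above the complex of the two partners at B3LYP-D3(BJ)/def2-SVP in the gas phase. Does that figure hang on the level chosen? A second level arrives at a 69.8 kcal/mol barrier in electronic energy above the complex of the two partners at ωB97M-V/def2-TZVP//B3LYP-D3(BJ)/def2-SVP in the gas phase. For the height itself, the blind forecast of 55.0 kcal/mol for the barrier in electronic energy above the complex of the two partners at B3LYP-D3(BJ)/def2-SVP in the gas phase was 12.9 kcal/mol too low.

Where along the path does the saddle point stand? The transition state lies at 38% of the stretch of the path in which the bonds change. As to its position, the blind forecast that the transition state would be central holds: judged by how far the bond changes have come, the transition state is central.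

The atom to watch next is H9: does it sit on C9, on N2, or between them? At 49% of the stretch of the path in which the bonds change the electronic energy at B3LYP-D3(BJ)/def2-SVP in the gas phase is 45.9 kcal/mol above the complex of the two partners, with C1-C9 at 1.78 Å (bond order 0.78), N2-H9 at 1.04 Å (0.80), C9-H9 at 1.90 Å (0.05), N2-C1 at 1.63 Å (0.65).

Which bond moves when? That needs a mark for each bond, and the pair in question comes up at once. C1-C9 reaches half of its change at 39% of the stretch of the path in which the bonds change, and C9-H9 reaches half of its change at 37% of that stretch. For the other two bonds, N2-H9 reaches half of its change at 39% of that stretch, and N2-C1 reaches half of its change at 55% of that stretch. The guess that H9 would cross to N2 only once N2 had lost the carbonyl does not hold: N2-H9 forms before N2-C1 breaks. The blind forecast that C1-C9 would change before C9-H9 along the path does not hold: along the path C9-H9 and C1-C9 change together. Along the path C1-C9 and N2-H9 change together.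

And the shape of the path? The blind forecast that the path would run in one stage holds: along the path the bonds change in one stage.

And what remains of N2-C1 once the stretch runs out? At 100% of the stretch of the path in which the bonds change the electronic energy at B3LYP-D3(BJ)/def2-SVP in the gas phase is 8.8 kcal/mol above the complex of the two partners, with C1-C9 at 1.48 Å (bond order 1.04), N2-H9 at 1.02 Å (0.89), C9-H9 at 2.89 Å (0.00), N2-C1 at 2.24 Å (0.18). At 100% of that stretch the path is not yet at its end: the energy there lies 3.5 kcal/mol above the minimum at the product end of the path. The step as a whole comes to a 5.3 kcal/mol reaction energy in electronic energy between the minima at the two ends of the path at B3LYP-D3(BJ)/def2-SVP in the gas phase.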